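`FC(F)(F)C(F)(F)[C:2]1=[CH:5][CH2:4][CH2:8]1`

Start with what sits on the reacting atoms. C2 carries a pentafluoroethyl group and no hydrogen, while its ring neighbours C5 and C8 carry hydrogens alone, one on C5 and two on C8. The whole step, with its atoms labelled, runs `FC(F)(F)C(F)(F)[C:2]1=[CH:5][CH2:4][CH2:8]1>>FC(F)(F)C(F)(F)[C:2]([CH:5]=[CH2:4])=[CH2:8]`. The step drawn here, read from left to right, is an electrocyclic ring opening of a cyclobutene.

What do you have on the left? You have a four-membered ring of carbon atoms: going round it, you meet C2, C5, C4 and C8, and C8 is bonded back to C2. The ring holds one double bond, C2-C5, and its other three bonds are single. C4 and C8 are both methylene carbons, each with two hydrogens, and they are bonded to each other. The side chain on C2 has two carbons: the one attached to the ring holds two fluorines, and the one at the end holds three. Neither of these carbons carries a label, and no bond of the chain changes.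

Which bonds do change, then? C4-C8 breaks, and it is the one bond lost outright. Three further bonds change their order in the same step. C2-C5 drops to a single bond. C4-C5 rises to a double bond, and C2-C8 rises to a double bond as well.

What is new on the right? The ring is gone, and you now have an open-chain diene. C2 bears the pentafluoroethyl group and the methylene end C8, and C5 bears one hydrogen and the methylene end C4.

Counted from the reactant at its lowest located minimum: electronic energies, gas phase, geometries from B3LYP-D3(BJ)/def2-SVP throughout. This step's barrier reads 36.0 kcal/mol at B3LYP/def2-SVP and 35.2 kcal/mol at B3LYP-D3(BJ)/def2-SVP, a move by -0.8 kcal/mol. In its class, 208 steps computed alike, the same change comes to -0.7 kcal/mol in the median and to between -1.0 kcal/mol and +0.1 kcal/mol in eight of ten: this step lies inside that span. Add the class's median to a barrier at B3LYP/def2-SVP: in eight of ten or more of these steps the sum lay within 0.8 kcal/mol of the barrier at B3LYP-D3(BJ)/def2-SVP; on a next step of the class allow for as much. For this step too the sum came within the allowance: 35.3 kcal/mol, 0.1 kcal/mol from its barrier at B3LYP-D3(BJ)/def2-SVP.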